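`CCO[C@H:1]([O:9][CH:8]=[CH2:3])[CH:4]=[CH2:5]`

The two reactants are drawn alike except at C1. `[CH2:3]=[CH:8][O:9][C@H:1]([CH:4]=[CH2:5])OCC` carries an ethoxy group on C1, and `[CH2:3]=[CH:8][O:9][C@@H:1]([CH:4]=[CH2:5])c1ccncc1` carries a 4-pyridyl group there. In both, C1 is also bonded to O9 and to C4; O9 is joined to C8, C8 is doubly bonded to C3, and C4 is doubly bonded to C5. The varied group therefore sits directly on a reacting atom: C1 is one end of O9-C1, which breaks, while C3-C5 forms. C8-O9 and C1-C4 each rise to a double bond, and C3-C8 and C4-C5 each drop to a single bond. The products are `CCO/C=C/CCC=O` and `O=CCC/C=C/c1ccncc1`, reached through a boat transition state in which the reacting atoms form a ring of six atoms.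

From these structures the forecaster reasoned that C1 would take on partial positive character as O9-C1 breaks. An ethoxy oxygen on C1 should then donate electron density to that carbon. The forecaster thought the 4-pyridyl ring would also help through conjugation with the forming C1-C4 double bond. The forecaster judged that ring a weak donor toward a cationic centre, since its nitrogen would make it electron-poor. The forecaster expected the ethoxy member to have the lower barrier, and it guessed a size for the gap.

What follows is electronic energy at ωB97M-V/def2-TZVP on geometries from B3LYP-D3(BJ)/def2-SVP in the gas phase wherever nothing else is named, with each barrier counted from the reactant at its lowest located minimum. The blind forecast that the ethoxy member would have the lower barrier holds: the barrier in electronic energy above the reactant at its lowest located minimum at ωB97M-V/def2-TZVP//B3LYP-D3(BJ)/def2-SVP in the gas phase for the ethoxy member, 32.8 kcal/mol, is lower than that for the 4-pyridyl member, 35.8 kcal/mol. On the size of the gap, the blind forecast of 4.0 kcal/mol for the gap by which the ethoxy member would lie below the other, both barriers taken in electronic energy above the reactant at its lowest located minimum at ωB97M-V/def2-TZVP//B3LYP-D3(BJ)/def2-SVP in the gas phase, came out 1.0 kcal/mol too large, which counts as a hit. Taken from one member to the other, the barrier in electronic energy above the reactant at its lowest located minimum at ωB97M-V/def2-TZVP//B3LYP-D3(BJ)/def2-SVP in the gas phase of the ethoxy member lies 3.0 kcal/mol below that of the 4-pyridyl member.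

Bond orders are Wiberg bond orders in the IAO basis, at B3LYP-D3(BJ)/def2-SVP. The group stands on C1, at one end of O9-C1, and this bond comes up next. For this breaking bond, the share of its change in bond order that O9-C1 has made at the transition state of the ethoxy member, 69%, is larger than that at the transition state of the 4-pyridyl member, 62%. Each member can then set it against the forming bond C3-C5: at the transition state of the ethoxy member, O9-C1 is further along than C3-C5, and at the transition state of the 4-pyridyl member, O9-C1 is further along than C3-C5. Across the pair, the two members are about the same in the mean share of their change in bond order that the two forming and breaking bonds have made, the share of its change in bond order that C3-C5 has made and the synchronicity, all at the transition state. As for the place of the saddle point on the path, the transition state is central in both members.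

Where the step ends is the next point: the reaction energy in electronic energy between the separate, relaxed molecules of the two sides at ωB97M-V/def2-TZVP//B3LYP-D3(BJ)/def2-SVP in the gas phase for the 4-pyridyl member, -19.8 kcal/mol, is lower than that for the ethoxy member, -17.0 kcal/mol. A second pair of barriers stands beside the first: the barrier in electronic energy above the reactant at its lowest located minimum at B3LYP-D3(BJ)/def2-SVP in the gas phase for the ethoxy member, 25.0 kcal/mol, is lower than that for the 4-pyridyl member, 28.1 kcal/mol.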